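The bonds at stake in `O=[N+]([O-])c1cccc([C:7]2=[C:4](C(F)(F)F)[CH2:3][C:2](=[O:5])[CH2:9]2)c1>>[O+:5]#[C-:2].O=[N+]([O-])c1cccc([C:7](=[CH2:9])[C:4](C(F)(F)F)=[CH2:3])c1` are C9-C2 and C3-C2, and both of them break, while no new bond between atoms forms. On the left, C2 carries O5 as a ketone and sits in a five-membered ring between the methylene carbons C3 and C9; C4 bears the trifluoromethyl group, and C7 bears the benzene ring with its nitro group. On the right, C9-C7 rises to a double bond, C4-C3 rises to a double bond, C7-C4 drops to a single bond, and C2-O5 has become the triple bond of the departing fragment. As drawn, from left to right, this step is a cheletropic loss of carbon monoxide from a cyclic ketone to a diene.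

The saddle point of this step and the minima on both sides were optimised at B3LYP-D3(BJ)/def2-SVP. Every other level in this discussion enters as a single-point energy on those structures, which were not reoptimised. Three questions are open. How high does the saddle point stand above the reactant? How far does that height differ from level to level? And what energy separates the two sides of the drawn reaction at each of these levels?

What follows is electronic energy at B3LYP-D3(BJ)/def2-SVP in the gas phase wherever nothing else is named, with each barrier counted from the reactant at its lowest located minimum. The calculation gives the step a 54.9 kcal/mol barrier in electronic energy above the reactant at its lowest located minimum at B3LYP-D3(BJ)/def2-SVP in the gas phase.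

Two of the single points keep the basis set of the geometry's level, and the third uses another. The first of them yields a 62.0 kcal/mol barrier in electronic energy above the reactant at its lowest located minimum at PBE0-D3(BJ)/def2-SVP//B3LYP-D3(BJ)/def2-SVP in the gas phase. The second, on that same basis set, yields a 63.1 kcal/mol barrier in electronic energy above the reactant at its lowest located minimum at ωB97X-D/def2-SVP//B3LYP-D3(BJ)/def2-SVP in the gas phase. The single point in the other basis set yields a 53.5 kcal/mol barrier in electronic energy above the reactant at its lowest located minimum at M06-2X/6-311+G(d,p)//B3LYP-D3(BJ)/def2-SVP in the gas phase.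

Now the two sides of the reaction. The geometry's own level returns a 32.1 kcal/mol reaction energy in electronic energy between the separate, relaxed molecules of the two sides at B3LYP-D3(BJ)/def2-SVP in the gas phase. The two single points on the shared basis set return a 42.2 kcal/mol reaction energy in electronic energy between the separate, relaxed molecules of the two sides at PBE0-D3(BJ)/def2-SVP//B3LYP-D3(BJ)/def2-SVP in the gas phase and a 36.0 kcal/mol reaction energy in electronic energy between the separate, relaxed molecules of the two sides at ωB97X-D/def2-SVP//B3LYP-D3(BJ)/def2-SVP in the gas phase. The remaining single point returns a 24.5 kcal/mol reaction energy in electronic energy between the separate, relaxed molecules of the two sides at M06-2X/6-311+G(d,p)//B3LYP-D3(BJ)/def2-SVP in the gas phase.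

How far, then, does each barrier lie from the value at the geometry's own level? Taking the levels in the same sequence, set against B3LYP-D3(BJ)/def2-SVP, PBE0-D3(BJ)/def2-SVP//B3LYP-D3(BJ)/def2-SVP raises the barrier, counted from the reactant at its lowest located minimum, by 7.1 kcal/mol, both in electronic energy in the gas phase. Next, set against B3LYP-D3(BJ)/def2-SVP, ωB97X-D/def2-SVP//B3LYP-D3(BJ)/def2-SVP raises the barrier, counted from the reactant at its lowest located minimum, by 8.1 kcal/mol, both in electronic energy in the gas phase. Lastly, set against B3LYP-D3(BJ)/def2-SVP, M06-2X/6-311+G(d,p)//B3LYP-D3(BJ)/def2-SVP lowers the barrier, counted from the reactant at its lowest located minimum, by 1.5 kcal/mol, both in electronic energy in the gas phase.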